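Notes to self on a ring opening with an ethyl shift. What the forecaster could see: the two drawn structures, the list of changing bonds, and the question asked. What it could not see: any length, bond order, charge or energy from the calculation.

The structures, for my own reference. The reactant is `[H]/N=[C:6]1\[NH:4][C:1]1(CO)[CH2:9]C`, a ring of three atoms made of C1, N4 and C6. C1 carries the hydroxymethyl group and the ethyl group, the ethyl being attached through C9. C6 carries the exocyclic imine. The product is `[H]/N=[C:6]([CH2:9]C)/[C:1](CO)=[N:4]/[H]`, an open chain. Between the two pictures C9-C6 forms, C9-C1 breaks and C6-N4 breaks, and C1-N4 rises to a double bond. The reacting atoms C1, C9, C6 and N4 make up a ring of four at the saddle point.

The reasoning of the forecast, kept short. The forecaster pictured the transition state as a bridged alkyl migration, with C9 expected to sit roughly between C1 and C6. The forecaster reasoned that a migration of this kind in a neutral molecule would need real activation, because a carbon-carbon single bond should have to be largely broken before the new one forms. The forecaster thought that lone-pair donation from the imine nitrogen on C6 would take something off that cost. On the lengths, the forecaster expected the breaking bond from C9 to be stretched and the forming bond from C9 to be still long. The forecaster judged bond breaking and bond making to be comparably advanced, and it reasoned that the transition state should therefore be central.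

Now the calculation.

The energies are electronic energies at B3LYP-D3/TZVP in the gas phase, each side as the set optimised it: the energies and the saddle point come from the RGD1 data set, which assigned the saddle point to this reaction with a trained classifier and reports no path followed from it at a DFT level. Ours are the bond orders (Wiberg, IAO basis) and the IAO charges, at B3LYP-D3(BJ)/def2-SVP on the set's geometries.

Geometry of the saddle point comes before anything else. The calculation gives 2.16 Å for C9-C6 and 1.90 Å for C9-C1 and 2.36 Å for C6-N4 at the transition state. For the two bonds at C9: C9-C6 at the transition state, 2.16 Å, is longer than C9-C1, 1.90 Å. In bond orders the calculation gives C9-C6 with a bond order of 0.30 at the transition state, C9-C1 with a bond order of 0.48 and C6-N4 with a bond order of 0.18. The bond that gains double-bond character shows up as C1-N4 with a bond order of 1.39.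

How far has each bond come? As shares of the change: C9-C6 has made 30% of its change in bond order, and C9-C1 has made 51% of its change in bond order. For the ring bond, C6-N4 has made 85% of its change in bond order. By these shares bond breaking runs ahead of bond making, whereas the forecaster had judged the two comparably advanced. Worth noting for later: C6-N4 is further along than C9-C6 at the transition state, and at the transition state, C9-C1 is less advanced than C6-N4. As an overall figure, on average the three forming and breaking bonds stand at 56% of their change in bond order at the transition state. The calculation also gives a synchronicity of 0.73 at the transition state.

Charges on the four reacting atoms come out as -0.22 e on C9 at the transition state, 0.13 e on C1 and -0.68 e on N4. The fourth atom has 0.27 e on C6.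

Energies. The calculation gives a barrier of 62.4 kcal/mol above the reactant. For the step as a whole it gives a -22.6 kcal/mol reaction energy. For the way back it gives a reverse barrier above the product that comes to 85.0 kcal/mol.

Verdicts, item by item. On the forming bond: the blind forecast of 2.15 Å for C9-C6 at the transition state came out 0.01 Å too short, which counts as a hit. On the breaking bond at C9: the forecast of 1.95 Å for C9-C1 came out 0.05 Å too long, which counts as a hit. On the position of the saddle point: the blind forecast that the transition state would be central holds: this is a central transition state. On the height: the blind forecast of 35.0 kcal/mol for the barrier came out 27.4 kcal/mol too low.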